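Which number is "the barrier" of this step, when one saddle point can be quoted in several ways?

Look at the drawing before any energy: `Fc1ccc([N:8]=[N+:3]=[N-:9])cc1.c1coc([C:6]#[CH:5])c1>>Fc1ccc(-[n:8]2[n:3][n:9][c:6](-c3ccco3)[cH:5]2)cc1`. In the azide, N8 carries the fluorophenyl ring, and N9 is the bare end of the chain, joined to N3. In the alkyne, C6 carries the furan ring and C5 carries a single hydrogen. Two bonds form, N8-C5 and N9-C6. The product holds a new five-membered ring of three nitrogens and two carbons, with the fluorophenyl ring and the furan ring attached to it. The step drawn here, read from left to right, is a 1,3-dipolar cycloaddition of an azide to an alkyne.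

Before any calculation, a forecaster looked at these structures. The forecaster reasoned that azide and alkyne are both poorly activated toward each other. It thought the fluorophenyl group was only weakly withdrawing. It expected the furan ring to raise the alkyne's occupied frontier orbital slightly. The forecaster reasoned that bending the linear azide and alkyne would be the main cost of the barrier. The forecaster reasoned that two pi bonds are traded for two sigma bonds; it thought the high-energy alkyne and the new ring would make the step strongly exothermic.

Now we need a convention. Energies are given in electronic energy at ωB97M-V/def2-TZVP//B3LYP-D3(BJ)/def2-SVP in the gas phase and a barrier is counted from the separated molecules, unless something else is named. We can then take the kinds of energy one at a time, starting from the bare electronic energy. In the calculation the step has an 18.7 kcal/mol barrier above the separated molecules, in electronic energy at ωB97M-V/def2-TZVP//B3LYP-D3(BJ)/def2-SVP in the gas phase. The blind forecast of 23.5 kcal/mol for the barrier in electronic energy above the separated molecules at ωB97M-V/def2-TZVP//B3LYP-D3(BJ)/def2-SVP in the gas phase proved 4.8 kcal/mol too high.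

Next in line comes a 19.3 kcal/mol barrier above the separated molecules, in electronic energy with zero-point energy at ωB97M-V/def2-TZVP//B3LYP-D3(BJ)/def2-SVP in the gas phase. Then comes a 19.1 kcal/mol barrier above the separated molecules, in enthalpy at ωB97M-V/def2-TZVP//B3LYP-D3(BJ)/def2-SVP in the gas phase. At B3LYP-D3(BJ)/def2-SVP in the gas phase, enthalpy in place of electronic energy moves the barrier, counted from the separated molecules, by 0.4 kcal/mol: the two values count as about the same. The next kind of energy brings a 31.2 kcal/mol barrier above the separated molecules, in free energy (harmonic, 1 atm) at ωB97M-V/def2-TZVP//B3LYP-D3(BJ)/def2-SVP in the gas phase. At B3LYP-D3(BJ)/def2-SVP in the gas phase, free energy (harmonic, 1 atm) in place of electronic energy raises the barrier, counted from the separated molecules, by 12.5 kcal/mol.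

The treatment of low modes after Grimme gives each vibration an entropy between that of a harmonic oscillator and that of a free rotor, closer to the rotor the softer the vibration, while zero-point energy and enthalpy stay harmonic. With that treatment the saddle point has a 32.7 kcal/mol barrier above the separated molecules, in free energy (low modes after Grimme, 1 atm) at ωB97M-V/def2-TZVP//B3LYP-D3(BJ)/def2-SVP in the gas phase. The remaining choice is the standard state, which brings a 29.3 kcal/mol barrier above the separated molecules, in free energy (harmonic, 1 M) at ωB97M-V/def2-TZVP//B3LYP-D3(BJ)/def2-SVP in the gas phase. With the low modes treated as just described, that state brings a 30.8 kcal/mol barrier above the separated molecules, in free energy (low modes after Grimme, 1 M) at ωB97M-V/def2-TZVP//B3LYP-D3(BJ)/def2-SVP in the gas phase.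

So much for the climb; where does the step lead? The calculation closes the path with a reaction energy of -70.1 kcal/mol between the minima at the two ends of the path, in electronic energy at ωB97M-V/def2-TZVP//B3LYP-D3(BJ)/def2-SVP in the gas phase. The path also carries a reaction energy of -67.5 kcal/mol between the minima at the two ends of the path, in electronic energy at B3LYP-D3(BJ)/def2-SVP in the gas phase. The remaining figure is a reaction energy of -73.9 kcal/mol between the separate, relaxed molecules of the two sides, in electronic energy at ωB97M-V/def2-TZVP//B3LYP-D3(BJ)/def2-SVP in the gas phase. The blind forecast of -66.0 kcal/mol for the reaction energy in electronic energy between the separate, relaxed molecules of the two sides at ωB97M-V/def2-TZVP//B3LYP-D3(BJ)/def2-SVP in the gas phase proved 7.9 kcal/mol too high.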